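`CO[C:8]1=[C:7](OC(C)(C)C)[CH2:6][N:9]=[N:2][CH2:1]1`

To the forecaster, the first thought was of a six-membered ring holding a nitrogen-nitrogen double bond. The ring carries a methoxy group on C8 and a tert-butoxy group on C7, and those two carbons share the ring's other double bond. Two carbon-nitrogen single bonds hold the nitrogens in the ring, C6-N9 on the side of the tert-butoxy group and C1-N2 on the side of the methoxy group. The step as drawn is `CO[C:8]1=[C:7](OC(C)(C)C)[CH2:6][N:9]=[N:2][CH2:1]1>>CO[C:8]([C:7](OC(C)(C)C)=[CH2:6])=[CH2:1].[N:9]#[N:2]`.

As drawn, from left to right, this step is a retro-Diels-Alder loss of dinitrogen from a 3,6-dihydropyridazine to a diene.

In this step C6-N9 and C1-N2 break, N2 and N9 leave as `N#N`, C7-C8 drops to a single bond, and C6 and C1 end as the two methylene ends of the diene `C=C(OC)C(=C)OC(C)(C)C`.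

Where on the path should the transition state stand? The forecaster reasoned that six electrons would move in a cycle and that no intermediate would be needed. It reasoned that dinitrogen would be an exceptionally stable fragment and that the new diene would gain conjugation, so the step should be strongly exothermic. The forecaster concluded that a fragmentation of this kind should have a transition state resembling the reactant, and it judged the position early.

How long should the breaking bonds be at that point? The forecaster expected both carbon-nitrogen bonds to be stretched only moderately beyond their normal value. It guessed a length for each of C6-N9 and C1-N2 from that picture.

How high should the barrier be? The forecaster thought that the methoxy and tert-butoxy groups would make the developing diene electron-rich. It reasoned that they would stabilize the partial positive character building on C1 and C6 as the carbon-nitrogen bonds lengthen. That should lower the barrier a little relative to the unsubstituted ring. The forecaster set its figure by what the loss of dinitrogen from such rings should cost.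

The lengths can be settled now. The path opens with C6-N9 at 1.50 Å at the reactant end of the path and C1-N2 at 1.50 Å. The optimised structure then has C6-N9 at 1.79 Å at the transition state, and the forecast of 2.17 Å for C6-N9 was 0.38 Å too long. The same structure has C1-N2 at 1.85 Å, and the forecast of 2.13 Å for C1-N2 was 0.28 Å too long. C6-N9 at the transition state, 1.79 Å, is shorter than C1-N2, 1.85 Å.

How much of each breaking bond remains at that point? By bond order is meant the Wiberg bond order in the IAO basis, by charge the IAO charge, at B3LYP-D3(BJ)/def2-SVP. The bond order of C6-N9 at the transition state, 0.63, and that of C1-N2, 0.59, are about the same. C6-N9 stands at 35% of its change in bond order at the transition state, and C1-N2 stands at 39% of its change in bond order.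

What do the remaining bonds of the ring and its fragments look like at the same point? The calculation has a C6-C7 bond order of 1.22 and a C8-C1 bond order of 1.25. Beside these stand an N2-N9 bond order of 2.32 and a C7-C8 bond order of 1.43.

Is this one event or several? Along the path the bonds change in one stage. The calculation assigns a synchronicity of 0.95 at the transition state, and C1-N2 and C6-N9 are about equally far along at the transition state.

Where, then, does the transition state stand on the path? The two breaking bonds have made 37% of their change in bond order on average at the transition state, and the blind forecast that the transition state would be early holds: this is an early transition state.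

What remains is the energy. What follows is electronic energy at ωB97M-V/def2-TZVP on geometries from B3LYP-D3(BJ)/def2-SVP in the gas phase wherever nothing else is named, with each barrier counted from the minimum at the reactant end of the path. The two ends of the path are set apart by a -42.8 kcal/mol reaction energy in electronic energy between the minima at the two ends of the path at ωB97M-V/def2-TZVP//B3LYP-D3(BJ)/def2-SVP in the gas phase.

Does a continuum medium touch the climb?

Going from the gas phase to a conductor-like polarizable continuum model of acetonitrile at B3LYP-D3(BJ)/def2-SVP, in electronic energy, raises the barrier, counted from the reactant at its lowest located minimum, by 1.3 kcal/mol. Going from the gas phase to the SMD (solvation model based on density) continuum model of acetonitrile at B3LYP-D3(BJ)/def2-SVP, in electronic energy, raises the barrier, counted from the reactant at its lowest located minimum, by 1.8 kcal/mol. Going from the gas phase to a conductor-like polarizable continuum model of toluene at B3LYP-D3(BJ)/def2-SVP, in electronic energy, moves the barrier, counted from the reactant at its lowest located minimum, by 0.7 kcal/mol, which counts as about the same.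

How high is the barrier itself? With the saddle point and the minima on both sides kept as optimised at B3LYP-D3(BJ)/def2-SVP, the barrier in electronic energy above the minimum at the reactant end of the path in the gas phase comes to 9.7 kcal/mol at B3LYP-D3(BJ)/def2-SVP, 9.8 kcal/mol at B3LYP/6-31G(d), 13.7 kcal/mol at PBE0-D3(BJ)/def2-SVP, 14.0 kcal/mol at ωB97X-D/def2-TZVP and 13.2 kcal/mol at ωB97M-V/def2-TZVP. The blind forecast of 31.0 kcal/mol for the barrier in electronic energy above the minimum at the reactant end of the path at ωB97M-V/def2-TZVP//B3LYP-D3(BJ)/def2-SVP in the gas phase was 17.8 kcal/mol too high.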